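Which bonds have to be made and broken in `CCC[CH2:3][OH:1].C[C:4](C(F)F)=[O:6]>>CCC[CH:3]=[O:1].C[C@@H:4](C(F)F)[OH:6]`?

The step drawn here, read from left to right, is an uncatalysed transfer of two hydrogens from an alcohol to a carbonyl group.

H3-C4 forms, H1-O6 forms, H3-C3 breaks and O1-H1 breaks. H3 passes from C3 to C4, and H1 passes from O1 to O6. The molecule on the left is an alcohol with a straight chain of four carbons; C3 is the end carbon of that chain, and it bears O1, H3, a further hydrogen and a propyl group. O1 bears H1. Its partner is a ketone: C4 is the carbonyl carbon, double-bonded to O6, and it carries a methyl group and a difluoromethyl group, whose carbon, joined directly to C4, bears two fluorines and one hydrogen. C3-O1 rises to a double bond, and C3 is then the carbonyl carbon of the aldehyde butanal. C4-O6 drops to a single bond. C4 then bears four different groups, the former H3, the hydroxyl oxygen O6, the methyl group and the difluoromethyl group, and the product alcohol is drawn as one enantiomer, with a defined configuration at C4.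

All barriers rest on electronic energies from B3LYP-D3(BJ)/def2-SVP; the structures are the gas-phase ones throughout, and a solvent model is laid on them in single-point calculations; each barrier stands above the separated molecules. The barrier of this step is 17.8 kcal/mol in the gas phase, 19.3 kcal/mol in a conductor-like polarizable continuum model of acetonitrile: a change of +1.5 kcal/mol. Looking at all 249 counted steps of this class, the same change of medium shifts the barrier by +2.4 kcal/mol in the median, and by +1.7 kcal/mol to +3.0 kcal/mol in eight of ten; this step, itself counted, lies below that span. With a further step of the class in view, its barrier in the gas phase plus 2.4 kcal/mol stands for the one in the conductor-like model of acetonitrile, in most cases within 0.7 kcal/mol (so far does the span reach from its median); the margin speaks of the shift alone and leaves open whether the continuum model is right. On the present step 17.8 kcal/mol plus 2.4 kcal/mol comes out at 20.2 kcal/mol; the barrier computed in the conductor-like model of acetonitrile is 19.3 kcal/mol, a distance of 0.9 kcal/mol, outside the margin; had nothing been added, 1.5 kcal/mol would lie between the two.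

How often such an estimate holds was counted on some computed cases of the class; for further cases it may hold less often.

With the geometries unchanged, a better level, ωB97M-V/def2-TZVP, gives this step a gas-phase barrier of 26.5 kcal/mol.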